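`CS(=O)(=O)[N:5]=[N+:3]=[N-:4].C/[CH:6]=[CH:9]\OC(F)(F)F`

In the alkene `C/[CH:6]=[CH:9]\OC(F)(F)F`, the two carbon atoms of the double bond are C6 and C9. C6 carries a methyl group and one hydrogen. C9 carries one hydrogen and an oxygen atom, and that oxygen carries a trifluoromethyl group. This alkene is the same in all four members of the series. The other partner is an azide, a chain of three nitrogen atoms that runs N5, N3, N4. As drawn, the central N3 has the formal positive charge and the terminal N4 the formal negative charge, and the one substituent stands on N5. In the methylsulfonyl member that azide is `CS(=O)(=O)[N:5]=[N+:3]=[N-:4]`.

The whole change is drawn in `CS(=O)(=O)[N:5]=[N+:3]=[N-:4].C/[CH:6]=[CH:9]\OC(F)(F)F>>CS(=O)(=O)[N:5]1[N:3]=[N:4][C@@H:9](OC(F)(F)F)[C@H:6]1C`. Two bonds form, N5-C6 and N4-C9. Each end of the azide chain takes one carbon of the alkene: N5 bonds to C6, the carbon with the methyl group, and N4 bonds to C9, the carbon with the oxygen. C6-C9 drops to a single bond, and N5-N3 drops to a single bond. At the transition state the reacting atoms form a ring of five atoms: N5, N3, N4, C9 and C6. The product `C[C@@H:6]1[C@H:9](OC(F)(F)F)[N:4]=[N:3][N:5]1S(C)(=O)=O` holds that ring with all formal charges gone. In it, the substituent stays on N5, next to C6 and its methyl group, while C9 and its oxygen stand next to N4. The same two bonds form in every member, and the same ring closes.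

What differs sits directly on a reacting atom, N5, and no bond inside the substituent forms or breaks as drawn. The allyl member starts from `C=CC[N:5]=[N+:3]=[N-:4]`, the methyl member from `C[N:5]=[N+:3]=[N-:4]` and the vinyl member from `C=C[N:5]=[N+:3]=[N-:4]`. By the atom bound to N5, the members fall into two groups. Sulfur stands on N5 in the methylsulfonyl member, and that sulfur also carries two doubly bonded oxygen atoms and a methyl group. Carbon stands on N5 in the other three. Among these, the vinyl member has its carbon-carbon double bond directly on N5, the allyl member has a methylene carbon between N5 and its double bond, and the methyl member has no carbon-carbon double bond in the substituent.

How high is the barrier for each group on N5, and do the two groups as drawn stay apart in the order of the barriers? Which other quantity changes from member to member along with it?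

Here the level is ωB97M-V/def2-TZVP//B3LYP-D3(BJ)/def2-SVP in the gas phase, energies are told in electronic energy and a barrier is measured from the separated molecules, save where something else is named. Across the four azides, in rising order of the barrier in electronic energy above the separated molecules at ωB97M-V/def2-TZVP//B3LYP-D3(BJ)/def2-SVP in the gas phase: the allyl member, 22.2 kcal/mol, and the methyl member, 22.4 kcal/mol, and the methylsulfonyl member, 22.6 kcal/mol, and the vinyl member, 23.0 kcal/mol, about the same. The four barriers lie within a range of 0.8 kcal/mol between the lowest and the highest value of the barrier in electronic energy above the separated molecules at ωB97M-V/def2-TZVP//B3LYP-D3(BJ)/def2-SVP in the gas phase in the series. The same series spans a range of 1.2 kcal/mol between the lowest and the highest value of the barrier in electronic energy above the separated molecules at B3LYP-D3(BJ)/def2-SVP in the gas phase in the series.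

Does the reaction energy change from member to member along with the barrier? In rising order of the reaction energy in electronic energy between the separate, relaxed molecules of the two sides at ωB97M-V/def2-TZVP//B3LYP-D3(BJ)/def2-SVP in the gas phase: the allyl member, -31.9 kcal/mol, and the methyl member, -31.5 kcal/mol, and the vinyl member, -31.4 kcal/mol, about the same; the methylsulfonyl member, -28.7 kcal/mol.

Next come the two new bonds at the transition state. The substituent stands on N5, and N5-C6 is the new bond at that end of the chain; N4-C9 is the new bond at the other end. How long is each of them in each member? With sulfur on N5, N5-C6 at the transition state of the methylsulfonyl member, 2.17 Å, is longer than N4-C9, 2.13 Å. With the double bond directly on N5, N5-C6 at the transition state of the vinyl member, 2.16 Å, is longer than N4-C9, 2.12 Å. With a methylene carbon between N5 and the double bond, N5-C6 at the transition state of the allyl member, 2.14 Å, and N4-C9, 2.13 Å, are about the same. With a plain methyl group on N5, N5-C6 at the transition state of the methyl member, 2.15 Å, and N4-C9, 2.14 Å, are about the same.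

Lengths leave open how much bonding has built up. The bond orders are of Wiberg's kind, in the IAO basis, at B3LYP-D3(BJ)/def2-SVP. How far have the new bonds come at the saddle point? The transition state is early in all four members. In numbers, the two forming bonds have made 34% of their change in bond order on average at the transition state of the methylsulfonyl member, and the two forming bonds have made 35% of their change in bond order on average at the transition state of the allyl member. Likewise, the two forming bonds have made 35% of their change in bond order on average at the transition state of the methyl member, and the two forming bonds have made 35% of their change in bond order on average at the transition state of the vinyl member.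

How evenly do the two new bonds change? The calculation finds a synchronicity of 0.91 at the transition state of the methylsulfonyl member and a synchronicity of 0.95 at the transition state of the vinyl member. The optimised structures of the remaining pair carry a synchronicity of 0.97 at the transition state of the allyl member and a synchronicity of 0.97 at the transition state of the methyl member. At the transition state of the methyl member, N4-C9 and N5-C6 are about equally far along.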